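`[CH:5]#[N+:1][NH-:4].Clc1cccc(C[C:3]#[CH:2])c1`

Right, let's begin with the ring of five atoms in which the bonds change: C5, N1, N4, C2 and C3. Here is the reaction as drawn, with those atoms labelled: `[CH:5]#[N+:1][NH-:4].Clc1cccc(C[C:3]#[CH:2])c1>>Clc1cccc(C[c:3]2[cH:5][n:1][nH:4][cH:2]2)c1`.

The step drawn here, read from left to right, is a 1,3-dipolar cycloaddition of a nitrile imine to an alkyne.

Take the two partners in turn. In `[CH:5]#[N+:1][NH-:4]`, you see C5 joined to N1 by a triple bond and N1 joined to N4 by a single bond. N1 bears the formal positive charge and N4 the formal negative charge, and each of C5 and N4 carries one hydrogen. In `Clc1cccc(C[C:3]#[CH:2])c1`, C2 and C3 share the triple bond. C2 is the terminal carbon with its hydrogen, and C3 carries the methylene group that leads to a benzene ring, with a chlorine meta to that methylene group.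

Now compare the two sides. Two new bonds form, C5-C3 and N4-C2. In `Clc1cccc(C[c:3]2[cH:5][n:1][nH:4][cH:2]2)c1`, the five labelled atoms make up one ring, N4 has its hydrogen, and C3 carries the methylene group.

What do you want to find out? Where on the path does the transition state lie, how high is the barrier, how far have the two new bonds come at the top, and what energy separates the two ends of the path?

Keep in mind that unless something else is named, barriers are counted from the complex of the two partners and given in electronic energy, in the gas phase, at B3LYP-D3(BJ)/def2-SVP. Note also that bond orders are Wiberg bond orders in the IAO basis and charges are IAO charges.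

So, where does the transition state lie? 22% of the stretch of the path in which the bonds change lies before the transition state.

Now turn your eye to the pairs C5, C3 and N4, C2. At 22% of the stretch of the path in which the bonds change, the electronic energy at B3LYP-D3(BJ)/def2-SVP in the gas phase is 11.7 kcal/mol above the complex of the two partners, with C5-C3 at 2.32 Å (bond order 0.24), N4-C2 at 2.38 Å (0.22).

How high is the barrier to closing C5-C3 and N4-C2? The calculation gives an 11.7 kcal/mol barrier above the complex of the two partners, in electronic energy at B3LYP-D3(BJ)/def2-SVP in the gas phase. Beside it stands a 13.4 kcal/mol barrier above the complex of the two partners, in electronic energy at ωB97M-V/def2-TZVP//B3LYP-D3(BJ)/def2-SVP in the gas phase.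

And how far have C5-C3 and N4-C2 come at the transition state? At the transition state the two forming bonds stand, on average, at 17% of their change in bond order; under 40% counts as early and over 60% as late, so it is early; the per cent of the stretch measures something else, the place on the way.

Along the path the bonds change in one stage.

Stay with the same two pairs, C5, C3 and N4, C2, and go on along the path. At 97% of the stretch of the path in which the bonds change, the electronic energy at B3LYP-D3(BJ)/def2-SVP in the gas phase is 90.9 kcal/mol below the complex of the two partners, with C5-C3 at 1.45 Å (bond order 1.23), N4-C2 at 1.47 Å (1.17).

At 97% of that stretch the path is not yet at its end: the energy there lies 12.3 kcal/mol above the minimum at the product end of the path. The calculation finds a reaction energy that comes to -103.2 kcal/mol between the minima at the two ends of the path, in electronic energy at B3LYP-D3(BJ)/def2-SVP in the gas phase.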